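`C=N[N:6]([CH3:2])[CH:9](O)[CH:1]=[CH2:5]`

I start with the ring in which the bonds change. At the saddle point the reacting atoms form a ring of six: H2, C2, N6, C9, C1, C5. I trace it on the reactant, `C=N[N:6]([CH3:2])[CH:9](O)[CH:1]=[CH2:5]`. N6 carries a methyl group, and that is C2 with H2 on it. N6 is also bonded to C9, the carbon that bears the hydroxyl group. C9 is bonded to C1, and C1 is double-bonded to the terminal methylene C5. Good, the chain is there.

Now the changes. C5-H2 forms. H2-C2 breaks. C9-N6 breaks. That cuts the molecule in two. C2-N6 rises to a double bond. C9-C1 rises to a double bond. C5-C1 drops to a single bond. One fragment is `C=NN=C`, the other is the enol `C/C=C\O`. The whole step is `C=N[N:6]([CH3:2])[CH:9](O)[CH:1]=[CH2:5]>>C=N[N:6]=[CH2:2].O/[CH:9]=[CH:1]\[CH3:5]`.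

I need an energy now, and a convention for it. I fix it once: unless something else is named, an energy here is an electronic energy at B3LYP-D3(BJ)/def2-SVP in the gas phase, and a barrier is counted from the minimum at the reactant end of the path. The saddle point and the minima on both sides were optimised at B3LYP-D3(BJ)/def2-SVP. Every other level is a single point on those structures.

What is open? How high is the barrier? What does the dispersion term do to it? What does going to the other level do to it?

Shifts come before the barriers. I take the dispersion term to begin with: at B3LYP-D3(BJ)/def2-SVP, in electronic energy, the D3(BJ) dispersion term lowers the barrier, counted from the minimum at the reactant end of the path, by 1.1 kcal/mol. Then I turn to the level with another name and another basis set, where set against B3LYP-D3(BJ)/def2-SVP, M06-2X/def2-TZVP//B3LYP-D3(BJ)/def2-SVP raises the barrier, counted from the minimum at the reactant end of the path, by 5.2 kcal/mol, both in electronic energy in the gas phase.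

Now the barriers themselves, in the same order of levels. In the calculation, keeping the structures of the saddle point and of the minima on both sides as B3LYP-D3(BJ)/def2-SVP gave them, the barrier in electronic energy above the minimum at the reactant end of the path in the gas phase is 47.9 kcal/mol at B3LYP-D3(BJ)/def2-SVP, 49.0 kcal/mol at B3LYP/def2-SVP and 53.1 kcal/mol at M06-2X/def2-TZVP.

The reaction energies get their own paragraph. I commit to the same order again. At the geometry's own level the calculation finds a reaction energy in electronic energy between the minima at the two ends of the path at B3LYP-D3(BJ)/def2-SVP in the gas phase that comes to 12.8 kcal/mol. With the dispersion term left out, the two ends of the path show a reaction energy in electronic energy between the minima at the two ends of the path at B3LYP/def2-SVP//B3LYP-D3(BJ)/def2-SVP in the gas phase that comes to 10.7 kcal/mol. The remaining single points yield a reaction energy in electronic energy between the minima at the two ends of the path at M06-2X/def2-TZVP//B3LYP-D3(BJ)/def2-SVP in the gas phase that comes to 14.0 kcal/mol.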